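`C[C@H:5]1[C:8](=O)[CH:2]=[C:9]1c1cccc(C(F)(F)F)c1>>C/[CH:5]=[C:9](\c1cccc(C(F)(F)F)c1)[CH:2]=[C:8]=O`

`C[C@H:5]1[C:8](=O)[CH:2]=[C:9]1Cl>>C/[CH:5]=[C:9](\Cl)[CH:2]=[C:8]=O`

One class holds both reactions shown: taken from left to right as drawn, either one is an electrocyclic ring opening of a cyclobutenone to a vinylketene.

The chloro member carries a chlorine atom on C9 at the position where the 3-(trifluoromethyl)phenyl member carries a 3-(trifluoromethyl)phenyl group, and this is the single change between the two reactions. On the left-hand side of each reaction stands a cyclobutenone: a four-membered carbon ring that holds a carbonyl group, one carbon-carbon double bond and a saturated carbon bearing a methyl group. The ring atoms run C5, C8, C2, C9: C5 bears the methyl group, C8 the carbonyl oxygen, and C2-C9 is the ring double bond. On the right-hand side of each reaction stands a vinylketene, an open chain that runs from the methyl group through C5, C9 and C2 to C8, with the oxygen at its end. In both members C8-C5 breaks, and the ring is gone. C8-C2 rises to a double bond, so that C8 has two double bonds on the right-hand side, one to C2 and one to oxygen. C9-C5 rises to a double bond. C2-C9 drops to a single bond. The changed group stands on C9, an atom whose bonds change, on each side of both reactions. In the chloro member the chlorine atom is bonded directly to C9. In the 3-(trifluoromethyl)phenyl member a carbon of the phenyl ring is bonded to C9, and the trifluoromethyl group stands on that ring, meta to this carbon.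

What is compared throughout is the electronic reaction energy at B3LYP-D3(BJ)/def2-SVP; for both members the reaction energy is taken between the reactant and the product, each at its lowest located minimum, right-hand side less left-hand side; a difference of 1.0 kcal/mol or less is too close to call; above that, the lower reaction energy is the more negative or less positive one; the four numbers rest on the structures optimised in the gas phase. The 3-(trifluoromethyl)phenyl member has a reaction energy of 0.1 kcal/mol in the gas phase, the chloro member one of -4.3 kcal/mol, so that the chloro member lies 4.4 kcal/mol lower. In a conductor-like polarizable continuum model of toluene the reaction energy of the 3-(trifluoromethyl)phenyl member is 1.6 kcal/mol and that of the chloro member -3.5 kcal/mol: the chloro member is lower in reaction energy by 5.1 kcal/mol. On paper, the chloro member's reaction forwards and the 3-(trifluoromethyl)phenyl member's backwards add up to an exchange, whose energy is the chloro member's reaction energy less the 3-(trifluoromethyl)phenyl member's. Between the gas phase and the conductor-like model of toluene the shifts in reaction energy are +1.5 kcal/mol for the 3-(trifluoromethyl)phenyl member, +0.8 kcal/mol for the chloro member; that takes the difference from -4.4 kcal/mol to -5.1 kcal/mol: a change of 0.7 kcal/mol. For 275 pairs from 256 reactions of the class, the median sizes are 1.0 kcal/mol for the shift of a reaction energy and 0.3 kcal/mol for the change of a difference; in eight pairs out of ten the change stays at 0.5 kcal/mol or less; for the 198 pairs that can be ranked in the gas phase, the ranking in the conductor-like model of toluene is the same in 188, reversed in none and too close to call in 10; this pair was itself counted. For a pair of the class that was not counted, the difference in the gas phase serves as the estimate in the conductor-like model of toluene, to within 0.5 kcal/mol eight times out of ten; the lower member stays the lower in 188 of 198 pairs that can be ranked; the 0.3 kcal/mol of a difference compares with 1.0 kcal/mol for a reaction energy on its own: at least double; whether the continuum model is right in itself, these counts do not say. Carried over unchanged, this pair's difference would be off by 0.7 kcal/mol, outside the 0.5 kcal/mol allowed; in the gas phase as in the conductor-like model of toluene, the lower reaction energy belongs to the chloro member.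

How often such an estimate holds was counted on some computed cases of the class; for further cases it may hold less often.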